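`[CH3:4][OH:9].COC(=O)C[N:6]=[CH2:8]>>[CH2:4]=[O:9].COC(=O)C[NH:6][CH3:8]`

`[CH3:4][OH:9].CC(C)[N:6]=[CH2:8]>>[CH2:4]=[O:9].CC(C)[NH:6][CH3:8]`

The two reactions drawn here belong to one class: read from left to right, each is an uncatalysed transfer of two hydrogens from an alcohol to an imine.

The single change between the two structures is the group on N6: the (methoxycarbonyl)methyl member carries a methylene carbon bearing a methyl ester there, and the isopropyl member carries an isopropyl group, bonded through its central carbon. This group stands directly on N6, an atom that gains a bond, and in the (methoxycarbonyl)methyl member the ester group stands one methylene away from N6. All the reacting atoms are common to both members. The alcohol is methanol, with H9 on O9 and H4 on C4. The imine has its double bond between C8 and N6, with C8 a methylene end. H4-C4 breaks and H4-C8 forms; O9-H9 breaks and H9-N6 forms. C4-O9 rises to a double bond, and C8-N6 drops to a single bond. The products are formaldehyde and a secondary amine, in which N6 bears the former H9, the varied group and a methyl group built on C8.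

The energies at both levels rest on the geometries optimised at B3LYP-D3(BJ)/def2-SVP; the kind of energy and the medium stay the same throughout: electronic energy, in the gas phase; for either member a barrier is the height above the separated molecules; two barriers that lie 1.0 kcal/mol or less apart count as too close to call.

At B3LYP-D3(BJ)/def2-SVP the calculation gives 15.2 kcal/mol for the (methoxycarbonyl)methyl member and 18.3 kcal/mol for the isopropyl member: the two lie 3.1 kcal/mol apart, and the (methoxycarbonyl)methyl member has the lower barrier.

The (methoxycarbonyl)methyl member's barrier stands at 27.5 kcal/mol and the isopropyl member's at 30.1 kcal/mol at ωB97M-V/def2-TZVP; the gap is 2.6 kcal/mol, and the lower barrier is the (methoxycarbonyl)methyl member's.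

Set against B3LYP-D3(BJ)/def2-SVP, ωB97M-V/def2-TZVP moves the (methoxycarbonyl)methyl member's barrier by +12.3 kcal/mol and the isopropyl member's by +11.8 kcal/mol; the gap between the two, counted as the isopropyl member's barrier less the (methoxycarbonyl)methyl member's, changes from +3.1 kcal/mol to +2.6 kcal/mol, by 0.5 kcal/mol.

With 166 pairs of 154 reactions of this class counted, a barrier's move has a median size of 10.8 kcal/mol, a gap's move one of 0.4 kcal/mol, and eight of ten gaps move by no more than 0.7 kcal/mol; among the 95 pairs with a called gap at B3LYP-D3(BJ)/def2-SVP the order is the same at ωB97M-V/def2-TZVP for 77, the other way round for none and too close to call for 18; this pair is one of those counted.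

Where a further pair of the class comes in, the gap at B3LYP-D3(BJ)/def2-SVP carries over to ωB97M-V/def2-TZVP as it is, within 0.7 kcal/mol in eight cases of ten; the barriers themselves move at least twice as far: 10.8 kcal/mol in the median against 0.4 kcal/mol; these numbers are on the change of level alone, not on how true either level is.

The gap of this pair moves by 0.5 kcal/mol, which lies within the 0.7 kcal/mol of eight in ten; and the order stands: the lower barrier is the (methoxycarbonyl)methyl member's at B3LYP-D3(BJ)/def2-SVP and at ωB97M-V/def2-TZVP.

How often such an estimate holds was counted on some computed cases of the class; for further cases it may hold less often.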